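The forecaster in this case saw the two structures, the bonds that change, the level, the medium and what was asked, and it saw nothing that the calculation produced: no energy, no length, no bond order and no charge. The step as drawn is `C[C:6](C)=[CH:4][CH:9]=[O:2].CS/[CH:7]=[CH:3]/C>>CS[C@@H:7]1[O:2][CH:9]=[CH:4][C:6](C)(C)[C@H:3]1C`.

As drawn, from left to right, this step is a hetero-Diels-Alder reaction of a heterodiene with an alkene.

The group on the alkene carbon without the donor sits under the heterodiene's two inner atoms, and the donor group on the alkene points away from them.

Partner A is `C[C:6](C)=[CH:4][CH:9]=[O:2]`, which bears O2, C4, C6 and C9, and partner B is `C/[CH:3]=[CH:7]/SC`, which bears C3 and C7.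

The structures can be read as follows. C6 carries two methyl groups, C3 carries one methyl group, and C7 carries the methylthio group. Two bonds form, C6-C3 and O2-C7, and a six-membered ring closes through O2, C9, C4, C6, C3 and C7. In the drawn product C4-C9 has risen to a double bond, while C6-C4, C9-O2 and C3-C7 have each dropped to a single bond.

The forecaster reasoned that the empty orbital of partner A would be concentrated on C6. It reasoned that the filled orbital of partner B would be concentrated on C3. The forecaster concluded that the C6-C3 interaction should dominate at the saddle point. The forecaster expected O2-C7 to lag, since sulfur should keep positive character on C7 comfortable and the oxygen end could close later. A markedly uneven saddle point was therefore expected, and the forecaster guessed one distance for each forming bond.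

The forecaster then turned to the height of the barrier. The forecaster reasoned that C6 would become a quaternary center and that the leading bond would form between two substituted carbons. The sulfur-bearing alkene should be a decent donor that lowers the orbital gap. The forecaster argued that a free energy counted from a preformed complex would include the loss of the remaining translational and rotational freedom. The forecaster judged that these effects would balance at one definite activation free energy. The forecaster concluded that the transition state would be central, since one bond would have come a good way and the other would have just begun.

In the calculation, the path runs in one stage, and the saddle point has C6-C3 measuring 2.00 Å at the transition state. The forecast of 2.15 Å for C6-C3 proved 0.15 Å too long, which counts as a hit. At the oxygen end, the optimised structure has O2-C7 measuring 2.26 Å. The forecast of 2.55 Å for O2-C7 proved 0.29 Å too long. The same two contacts end as bonds in the product, with C6-C3 measuring 1.57 Å at the product end of the path and O2-C7 measuring 1.42 Å.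

Distances are one measure of how far the atoms have come, and electron sharing is another. By bond order is meant the Wiberg bond order in the IAO basis, by charge the IAO charge, at B3LYP-D3(BJ)/def2-SVP. The saddle point carries C6-C3 with a bond order of 0.52 at the transition state and O2-C7 with a bond order of 0.24. Within partner A, the same structure has C4-C9 with a bond order of 1.43, C6-C4 with a bond order of 1.26 and C9-O2 with a bond order of 1.48. Within partner B, it has C3-C7 with a bond order of 1.36. Counted against the whole path, C6-C3 stands at 54% of its change in bond order, and O2-C7 stands at 25% of its change in bond order. On average the two forming bonds stand at 40% of their change in bond order, with a synchronicity of 0.63 at the transition state. The blind forecast that the transition state would be central does not hold: the saddle point is early.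

How is charge shared between the partners at this point? Here partner B has given up 0.26 e of charge at the transition state, and the oxygen atom shows -0.42 e on O2 at the reactant end of the path and -0.49 e on O2 at the transition state.

The energies remain. Unless something else is named, barriers are counted from the complex of the two partners and given in free energy (low modes after Grimme, 1 atm), in the gas phase, at ωB97M-V/def2-TZVP//B3LYP-D3(BJ)/def2-SVP. The frontier orbitals include the HOMO of partner B at -5.7 eV at B3LYP-D3(BJ)/def2-SVP and the LUMO of partner A at -1.7 eV at B3LYP-D3(BJ)/def2-SVP. The gap from the HOMO of partner A to the LUMO of partner B at B3LYP-D3(BJ)/def2-SVP, 6.9 eV, is larger than the gap from the HOMO of partner B to the LUMO of partner A at B3LYP-D3(BJ)/def2-SVP, 3.9 eV. The step as a whole comes out with a reaction energy of -12.0 kcal/mol between the minima at the two ends of the path, in free energy (low modes after Grimme, 1 atm) at ωB97M-V/def2-TZVP//B3LYP-D3(BJ)/def2-SVP in the gas phase. On the way there the path crosses a 33.0 kcal/mol barrier above the complex of the two partners, in free energy (low modes after Grimme, 1 atm) at ωB97M-V/def2-TZVP//B3LYP-D3(BJ)/def2-SVP in the gas phase. The blind forecast of 29.0 kcal/mol for the barrier in free energy (low modes after Grimme, 1 atm) above the complex of the two partners at ωB97M-V/def2-TZVP//B3LYP-D3(BJ)/def2-SVP in the gas phase proved 4.0 kcal/mol too low.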